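`C#C[C:1](=[O:9])[CH2:2][OH:4]`

The ring of six reacting atoms at the saddle point, C1, H2, C2, O4, H4 and O9, belongs to this step: `C#C[C:1](=[O:9])[CH2:2][OH:4]>>C#C[C@H:1]([OH:9])[CH:2]=[O:4]`. This step is classed by the bonds that change in it: a carbon-hydrogen bond forms, a hydrogen-oxygen bond forms, a carbon-hydrogen bond breaks, a hydrogen-oxygen bond breaks, a carbon-oxygen single bond becomes a double bond and a carbon-oxygen double bond becomes a single bond; the other members are steps that start from one molecule, taken from two public data sets and computed anew, that share this pattern. For the class it counts which bonds change and which of them share an atom, nothing else in the molecule; no member has more than 10 non-hydrogen atoms.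

What is the reactant? It is a ketone with a chain of four carbons. C1 is the carbonyl carbon, double-bonded to O9. It bears an ethynyl group and is joined to C2. C2 is a methylene carbon: it carries H2, another hydrogen and the hydroxyl oxygen O4, and O4 bears H4.

Which bonds to hydrogen change? There are two hydrogens to follow, one on carbon and one on oxygen. For H2, C2-H2 breaks and C1-H2 forms, a hydrogen passing from carbon to carbon. For H4, O4-H4 breaks and O9-H4 forms, a hydrogen passing from oxygen to oxygen.

What becomes of the carbon-oxygen bonds? C1-O9 drops to a single bond. O4-C2 rises to a double bond.

What is new in the product, `C#C[C@H:1]([OH:9])[CH:2]=[O:4]`? It is a hydroxy aldehyde. C2 is now the aldehyde carbon, with a single hydrogen and a double bond to O4. C1 is a stereocentre, bearing the former H2 and the hydroxyl group made of O9 and the former H4 beside the ethynyl group and C2.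

In this class one molecule passes through the saddle point; its barriers here are measured from the minimum at the reactant end of the path, at B3LYP-D3(BJ)/def2-SVP, gas phase, on that level's own geometries and harmonic frequencies. No vibration is ever at rest; what all of them keep at absolute zero is the zero-point energy, and its change enters the barrier. This step's barrier goes from 42.8 kcal/mol in electronic energy to 39.6 kcal/mol with zero-point energy: by -3.2 kcal/mol. In the 76 steps counted for this class the median correction is -4.2 kcal/mol, four in five from -5.1 kcal/mol to -3.3 kcal/mol; this step's correction lies over that range. To estimate a further step of this class, take 4.2 kcal/mol off its electronic barrier and expect to be within 0.9 kcal/mol, as for at least four in five counted steps. Tried on this step: 42.8 kcal/mol with 4.2 kcal/mol taken off comes to 38.6 kcal/mol; the calculation gives 39.6 kcal/mol: 1.0 kcal/mol off, outside the margin.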